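`Br[C:1]#[N+:6][O-:8].CC[C:5]#[C:4]C>>CC[c:5]1[o:8][n:6][c:1](Br)[c:4]1C`

`[CH:1]#[N+:6][O-:8].CC[C:5]#[C:4]C>>CC[c:5]1[o:8][n:6][cH:1][c:4]1C`

Read from left to right, both reactions drawn here are of one class: each is a 1,3-dipolar cycloaddition of a nitrile oxide to an alkyne.

The single change between the two structures is the group on C1: a bromine atom in the bromo member, a hydrogen atom in the hydrogen member. C1 gains a bond in the reaction, and the varied group sits directly on this reacting atom. Each nitrile oxide is a chain of three atoms, with a triple bond C1-N6, a positive charge on N6 and a negative charge on O8. The partner is the same in both reactions: an alkyne whose triple bond C4-C5 carries a methyl group on C4 and an ethyl group on C5. Two bonds form, C1-C4 and O8-C5, and no bond breaks as drawn. C1-N6 and C4-C5, triple in the reactants, stand as ring bonds in the products. Each product is an isoxazole, a ring of five atoms: C1, N6, O8, C5 and C4. The ethyl and methyl groups stay on C5 and C4, and C1 keeps its bromine or hydrogen.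

Two barriers that lie 1.0 kcal/mol or less apart count as too close to call; a barrier means, for both members, the height above the separated molecules; the geometries come from B3LYP-D3(BJ)/def2-SVP for both levels; electronic energy and the gas phase apply to every barrier here.

The bromo member comes to a barrier of 14.9 kcal/mol at B3LYP/def2-SVP, the hydrogen member to one of 18.6 kcal/mol; the bromo member's is the lower by 3.7 kcal/mol.

The bromo member's barrier stands at 8.6 kcal/mol and the hydrogen member's at 13.6 kcal/mol at B3LYP-D3(BJ)/def2-SVP, a gap of 5.0 kcal/mol with the bromo member as the lower.

The bromo member's barrier moves by -6.3 kcal/mol from B3LYP/def2-SVP to B3LYP-D3(BJ)/def2-SVP, the hydrogen member's by -5.0 kcal/mol; the gap, the hydrogen member's barrier less the bromo member's, goes from +3.7 kcal/mol to +5.0 kcal/mol: a move of 1.3 kcal/mol.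

Over 101 counted pairs, made of 82 reactions of this class, the median size of a barrier's move is 6.1 kcal/mol, that of a gap's move 0.5 kcal/mol; 1.0 kcal/mol or less is the move of eight gaps in ten; 51 of the pairs have a gap that is called at B3LYP/def2-SVP: at B3LYP-D3(BJ)/def2-SVP the order is kept in 40 of these, turned round in none and too close to call in 11; this pair is among those counted.

If a further pair of this class is in question, the gap at B3LYP-D3(BJ)/def2-SVP is usually found within 1.0 kcal/mol of the gap at B3LYP/def2-SVP; a barrier by itself moves by 6.1 kcal/mol in the median, at least twice as far as a gap (0.5 kcal/mol); the 1.0 kcal/mol comes from the spread of the gaps' moves and says nothing of the error of either level.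

With 1.3 kcal/mol, the move of this pair's gap lies beyond the allowance of 1.0 kcal/mol; the bromo member has the lower barrier at B3LYP/def2-SVP and at B3LYP-D3(BJ)/def2-SVP alike: the order holds.

How often such an estimate holds was counted on some computed cases of the class; for further cases it may hold less often.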